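What stands on the reacting atoms as drawn? The reaction is `C/[N:5]=[N+:3](/C)[O-:4].CO[CH:9]=[CH2:7]>>CO[C@H:9]1[N:5](C)[N:3](C)[O:4][CH2:7]1`. N5 carries a methyl group and a double bond to N3. N3 carries a second methyl group and is also bonded to O4, with a formal positive charge on N3 and a formal negative charge on O4.

What does the other molecule bring? C9 carries a methoxy group, joined through its oxygen, and one hydrogen. C7 is a methylene end, and a double bond links it to C9. Neither nitrogen carries a hydrogen.

Which atoms meet? The chain N5, N3, O4 has N5 and O4 as its two ends, and the double bond has C9 and C7 as its two ends. Each molecule offers its two end atoms. N5-C9 forms and O4-C7 forms, so the carbon with the methoxy group ends up on nitrogen and the methylene carbon ends up on oxygen.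

What becomes of the double bonds? N5-N3 drops to a single bond, and C9-C7 drops to a single bond. The product as drawn has no formal charge on N3 or O4, and N3 keeps its methyl group and its bond to O4.

What does the product look like? It is a five-membered ring, running from C9 to N5, on to N3 and O4, then to C7 and back to C9. The methoxy group stands on C9, and each ring nitrogen bears a methyl group.

What shape does the saddle point have? There the reacting atoms form a ring of five atoms, and the transition state is endo.

How high does this saddle point stand?

Each number in a solvent rests on single points at the gas-phase geometries, in electronic energy at B3LYP-D3(BJ)/def2-SVP, and is set against the gas phase; the barrier is counted from the complex of the two partners; up to 0.5 kcal/mol counts as about the same. The calculation finds a barrier of 29.7 kcal/mol in the gas phase. In the conductor-like model acetonitrile raises the barrier by 1.3 kcal/mol and toluene raises it by 0.7 kcal/mol. In SMD acetonitrile raises the barrier by 0.8 kcal/mol and toluene raises it by 0.1 kcal/mol: the second counts as about the same as in the gas phase. The two continuum models part most for toluene: SMD gives a barrier 0.6 kcal/mol lower than the conductor-like model.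

Charges are IAO charges. The labelled atoms are N5, N3 and O4 of the chain and C9 and C7 of the methoxy alkene: N5-C9 and O4-C7 are new bonds, while N5-N3 and C9-C7 each drop to a single bond. At the transition state the labelled atoms bear 0.40 e less charge, signs aside, than at the reactant end of the path. Of every 100 steps computed alike whose labelled atoms bear over 0.10 e less charge, signs aside, at the transition state, acetonitrile in the conductor-like model lowers the barrier in 31, leaves it about the same in 36 and raises it in 33: this step is one of the 33 with the higher barrier; in SMD acetonitrile raises this step's barrier.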